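Look first at what each reacting atom carries in `CC(=O)/[CH:9]=[N+:3](/C)[O-:7].c1cc([C:2]#[CH:8])co1>>CC(=O)[C@H:9]1[N:3](C)[O:7][C:2](c2ccoc2)=[CH:8]1`. C9 bears an acetyl group and a hydrogen, and it is double-bonded to N3. N3 bears a methyl group and O7, with a formal positive charge on N3 and a formal negative charge on O7. On the other partner, C2 bears a furan ring and C8 bears a hydrogen, with a triple bond between them.

What has to change? Two bonds form: C9-C8 and O7-C2. C9-N3 drops to a single bond, and C8-C2 is drawn as a double bond on the product side. As drawn, from left to right, this step is a 1,3-dipolar cycloaddition of a nitrone to an alkyne.

Where was the geometry found? The saddle point and the minima on both sides were optimised at B3LYP-D3(BJ)/def2-SVP, and each other level you meet here is a single point on those geometries. At the saddle point the reacting atoms form a ring of five atoms, and the carbonyl group on C9 is s-trans, with its oxygen on the side of its bond to C9 away from the double bond C9-N3.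

Two questions are open for you now. How high is the barrier at the geometry's own level, and how far does the number differ at the other levels? The setting, unless another is named: electronic energy, B3LYP-D3(BJ)/def2-SVP, the gas phase, with a barrier measured from the separated molecules.

Start at home. The calculation gives a 6.4 kcal/mol barrier at B3LYP-D3(BJ)/def2-SVP in the gas phase, in electronic energy, above the separated molecules. For the whole step you get a -48.2 kcal/mol reaction energy at B3LYP-D3(BJ)/def2-SVP in the gas phase, in electronic energy, between the separate, relaxed molecules of the two sides.

Now change the level. What does the first single point say? Here you read a 7.4 kcal/mol barrier at M06-2X/6-31G(d)//B3LYP-D3(BJ)/def2-SVP in the gas phase, in electronic energy, above the separated molecules. Its figure for the whole step is a -55.2 kcal/mol reaction energy at M06-2X/6-31G(d)//B3LYP-D3(BJ)/def2-SVP in the gas phase, in electronic energy, between the separate, relaxed molecules of the two sides.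

And the second single point? This one brings an 11.3 kcal/mol barrier at ωB97X-D/6-311+G(d,p)//B3LYP-D3(BJ)/def2-SVP in the gas phase, in electronic energy, above the separated molecules. Beside it stands a -49.3 kcal/mol reaction energy at ωB97X-D/6-311+G(d,p)//B3LYP-D3(BJ)/def2-SVP in the gas phase, in electronic energy, between the separate, relaxed molecules of the two sides.

How far apart are the barriers at this level and at the geometry's own? Set against B3LYP-D3(BJ)/def2-SVP, ωB97X-D/6-311+G(d,p)//B3LYP-D3(BJ)/def2-SVP raises the barrier, counted from the separated molecules, by 4.9 kcal/mol; both barriers are in electronic energy in the gas phase.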